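In `C=[CH:8][C@@H:1](C)[C:9](N)=[O:5]>>C=[CH:8][O:5]/[C:9](N)=[CH:1]/C`, C1 bears a hydrogen, a methyl group, the vinyl group through its inner carbon C8, and the carbonyl carbon C9: four different groups, a stereocentre as drawn. C9 carries an amino group and the doubly bonded oxygen O5, and the reactant `C=[CH:8][C@@H:1](C)[C:9](N)=[O:5]` is a primary amide with its vinyl group one carbon away from the carbonyl carbon. C8 bears one hydrogen and the methylene end of the vinyl group. Reactant and product are isomers, and this is one step between them.

Its class: steps of two public data sets, computed anew, in which bonds between the same elements form, break and change their order in the same pattern.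

Which bonds change between the labelled atoms? C1-C8 breaks: the vinyl group parts from C1. C8-O5 forms in the same step: the vinyl group is now bound through the same carbon, C8, to the oxygen. C1-C9 rises to a double bond, and C9-O5 drops to a single bond.

Which parts stand outside these changes? The double bond of the vinyl group, the methyl group on C1 and the amino group on C9 are drawn alike on both sides, and every hydrogen stays on the atom that bears it in the reactant.

What is new in the product `C=[CH:8][O:5]/[C:9](N)=[CH:1]/C`? O5 carries the vinyl group, and C9 now bears the amino group and two bonds to different neighbours: a single bond to O5 and a double bond to C1. C1 bears its hydrogen and methyl group and has ceased to be a stereocentre.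

What shape do the reacting atoms take on the way? At the saddle point C1, C8, O5 and C9 form a ring of four atoms.

On geometries from B3LYP-D3(BJ)/def2-SVP throughout: electronic energies in the gas phase, with barriers from the minimum at the reactant end of the path.

This step's barrier is 85.8 kcal/mol at B3LYP/def2-SVP and 86.5 kcal/mol at B3LYP-D3(BJ)/def2-SVP: it moves by +0.7 kcal/mol.

Over 241 steps of the class, computed alike, that change has a median of +0.3 kcal/mol; its middle eight tenths run from -0.4 kcal/mol to +0.7 kcal/mol: this step lies at the upper edge of that span.

The class's median move, +0.3 kcal/mol, is small: what counts on a next step of this class computed alike is the allowance: the barrier at B3LYP/def2-SVP with the median added came within 0.7 kcal/mol of the barrier at B3LYP-D3(BJ)/def2-SVP in eight of ten or more of these steps.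

On this step itself 85.8 kcal/mol with the median added gives 86.1 kcal/mol, 0.4 kcal/mol from the 86.5 kcal/mol at B3LYP-D3(BJ)/def2-SVP: within that allowance; without the median added the miss is 0.7 kcal/mol; this step is itself among the 241 steps counted.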